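Let us begin at the reactant end of the path, before any bond has started to change. You have two separate molecules in front of you, and the whole step as drawn is `C[C:7]#[N+:8][CH2-:5].C[C:3]#[C:6]c1ccc(Br)cc1>>C[C:7]1=[N:8][CH2:5][C:3](C)=[C:6]1c1ccc(Br)cc1`. As drawn, from left to right, this step is a 1,3-dipolar cycloaddition of a nitrile ylide to an alkyne.

Take the left-hand molecule, `[CH2-:5][N+:8]#[C:7]C`. What does it hold? Read along its chain of C7, N8 and C5. C7 bears a methyl group and is joined to N8 by a triple bond. N8 carries the formal positive charge and is joined by a single bond to C5. C5 is a methylene end, a carbon with two hydrogens, and it carries the formal negative charge.

Now the other molecule, `C[C:3]#[C:6]c1ccc(Br)cc1`. Where is its reactive unit? It is the triple bond C6-C3. What stands on those two carbons? C3 bears a methyl group. C6 bears a phenyl ring, and that ring carries a bromine atom at the position opposite C6. Neither alkyne carbon bears a hydrogen.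

Which bonds must change? Two bonds form. C7-C6 is a new bond, joining the methyl-bearing carbon of the ylide to the alkyne carbon that holds the bromophenyl ring. C5-C3 is a new bond, joining the methylene end to the alkyne carbon that holds the methyl group. Nothing is drawn as breaking. What happens to the multiple bonds? C6-C3 is drawn triple on the left and double on the right. The carbon-nitrogen triple bond of the ylide is likewise drawn double in the product.

What do you have at the other end of the path? The product is `C[C:7]1=[N:8][CH2:5][C:3](C)=[C:6]1c1ccc(Br)cc1`. Walk round it: C7, N8, C5, C3, C6, and back to C7. That is a five-membered ring with one nitrogen in it. C7 still bears its methyl group and is now doubly bonded to N8. C5 is still a methylene carbon, now standing between N8 and C3. C3 bears its methyl group, and C6 bears the bromophenyl ring. The product carries no formal charge.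

At B3LYP-D3(BJ)/def2-SVP in the gas phase: electronic energies, counted from the complex of the two partners; a bond's progress is the share made of its change in Wiberg bond order between the path's two ends. This step's barrier is 12.5 kcal/mol and its reaction energy -83.5 kcal/mol. At the saddle point C7-C6 measures 2.48 Å (bond order 0.16) and C5-C3 measures 2.46 Å (bond order 0.22). On the mean the two forming bonds have come 18% of their way at the saddle point; the 207 steps of its class computed alike show a median of 19%, eight of ten between 16% and 20%: this step lies inside that span. Halved at the median of their reaction energies, -86.8 kcal/mol, these steps show a median of 18% at the saddle points of the more downhill half and of 19% in the other half: within a point of each other: in this class the two halves do not part; this step is of the less downhill half. Three classes computed alike, in the order of their median reaction energies, each with that median and with the median of how far the bonds have come at its saddle points: this step's own class, 207 steps: -86.8 kcal/mol, 19%; 66 steps of the kind a 1,3-dipolar cycloaddition of a nitrile sulfide to a carbonyl group: -23.5 kcal/mol, 32%; 70 steps of the kind a sulfoxide syn elimination: +1.4 kcal/mol, 50%. On a next step of this step's class allow for 3 points to either side of the class's median: eight of ten or more of its steps lie within that. At the more reliable ωB97M-V/def2-TZVP the median reaction energy for the 1,3-dipolar cycloaddition of a nitrile sulfide to a carbonyl group would be about -36 kcal/mol in place of -23.5 kcal/mol. At ωB97M-V/def2-TZVP the median reaction energy for the sulfoxide syn elimination would be about +10 kcal/mol in place of +1.4 kcal/mol.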